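`C/[C:3](N[C:6](=O)[OH:9])=[CH:4]/O`

The bonds to sort out are C6-C3, C4-O9, C6-O9 and C3-C4, in `C/[C:3](N[C:6](=O)[OH:9])=[CH:4]/O>>C[C@@:3]1([CH:4](O)[OH:9])N[C:6]1=O`. In this step a carbon-carbon bond forms, a carbon-oxygen bond forms, a carbon-oxygen bond breaks and a carbon-carbon double bond becomes a single bond; the steps of its class, steps that start from one molecule, taken from a public data set and computed anew, all share this pattern of bonds between the same elements. For the class it counts which bonds change and which of them share an atom, nothing else in the molecule; no member has more than 10 non-hydrogen atoms.

The reactant is an open chain with one nitrogen in the middle. C3 carries a methyl group and that nitrogen, and it is double-bonded to C4. C4 carries a hydroxyl group and one hydrogen, and this end of the chain is an enol. The nitrogen has its own hydrogen and links C3 to C6. C6 is the carbon of a carbamic acid: it bears a carbonyl oxygen and the hydroxyl oxygen O9.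

C6-C3 forms, joining the acid carbon to the enol carbon that bears the nitrogen. C4-O9 forms, on the other enol carbon, and C6-O9 breaks, with O9 keeping its hydrogen. C3-C4 drops to a single bond. At the saddle point C3, C4, O9 and C6 make a ring of four atoms.

New in the product is a three-membered lactam ring of C3, the nitrogen and C6. C3 is a stereocentre as drawn, bearing the methyl group and C4 outside that ring. C4 now bears two hydroxyl groups and one hydrogen.

Both barriers are electronic energies in the gas phase, counted from the minimum at the reactant end of the path, on geometries from B3LYP-D3(BJ)/def2-SVP. -2.7 kcal/mol: by so much this step's barrier moves from M06-2X/def2-TZVP, 89.1 kcal/mol, to ωB97M-V/def2-TZVP, 86.4 kcal/mol. Of its class 125 steps are computed alike: for them that move has a median of -2.7 kcal/mol, and eight of ten lie between -3.8 kcal/mol and -1.8 kcal/mol: this step lies inside that span. Take the barrier at M06-2X/def2-TZVP of a next step computed alike and add the median of its class; the barrier at ωB97M-V/def2-TZVP should lie within 1.1 kcal/mol of that: of the steps counted, eight of ten or more bear that out. This step itself: 89.1 kcal/mol at M06-2X/def2-TZVP against 86.4 kcal/mol at ωB97M-V/def2-TZVP, 2.7 kcal/mol apart; with the median added 86.4 kcal/mol, 0.0 kcal/mol apart: within the allowance. This step is one of the 125 steps counted.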